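`C/[N:8]=[C:4](\C(F)(F)F)[O:5][c:3]1ccc(F)cc1>>C[N:8]([C:4](C(F)(F)F)=[O:5])[c:3]1ccc(F)cc1`

`C/[N:8]=[C:4](\C(F)(F)F)[O:5][c:3]1ccc([N+](=O)[O-])cc1>>C[N:8]([C:4](C(F)(F)F)=[O:5])[c:3]1ccc([N+](=O)[O-])cc1`

Read from left to right, both reactions drawn here are of one class: each is a Chapman rearrangement.

The fluoro member and the nitro member share one core. Each starts from an imidate: a central carbon, C4, carries a trifluoromethyl group, is double-bonded to N8 and single-bonded to O5. N8 carries a methyl group, and O5 carries a benzene ring through ring carbon C3. In both reactions that ring changes place within the one molecule, from oxygen to nitrogen. The new bond is C3-N8, which forms, and the bond that breaks is C3-O5. At C4 the drawing changes as well: O5-C4 rises to a double bond and C4-N8 drops to a single bond. No atom enters from outside and none leaves, so each product is an isomer of its starting material.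

The one difference between the two reactions is a group on the ring. The fluoro member has a fluorine atom there and the nitro member a nitro group. In each case it stands on the ring carbon opposite C3, three bonds from that carbon, so it sits on no reacting atom and on no neighbour of one; it is further off. Each product is an amide: N8 holds the methyl group, C4 and the ring through C3, and C4 keeps the trifluoromethyl group beside its carbonyl oxygen O5.

The two barriers have the same kind of zero: the reactant at its lowest located minimum; every barrier below is computed at B3LYP-D3(BJ)/def2-SVP in the gas phase; at 1.0 kcal/mol or less a gap counts as too close to call; the geometries come from B3LYP-D3(BJ)/def2-SVP for both kinds of energy, the harmonic frequencies from the same level; zero-point-corrected means that the zero-point energy of the harmonic vibrations is added to the electronic energy.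

The fluoro member's barrier stands at 44.7 kcal/mol and the nitro member's at 40.5 kcal/mol in electronic energy; the gap is 4.2 kcal/mol, and the lower barrier is the nitro member's.

In the zero-point-corrected energy, the fluoro member has a barrier of 42.9 kcal/mol and the nitro member one of 39.0 kcal/mol; between the two lies a gap of 3.9 kcal/mol, the nitro member being the lower.

From electronic energy to the zero-point-corrected energy the fluoro member's barrier moves by -1.8 kcal/mol and the nitro member's by -1.5 kcal/mol; taken as the nitro member's barrier less the fluoro member's, the gap is -4.2 kcal/mol in electronic energy and -3.9 kcal/mol in the zero-point-corrected energy, a move of 0.3 kcal/mol.

For the 178 pairs counted in this class, which 132 reactions make up, barriers move by 1.6 kcal/mol in the median, gaps by 0.2 kcal/mol, each taken without its sign; in eight of ten pairs the gap moves by 0.3 kcal/mol at most; counted over the 99 pairs whose gap is called in electronic energy: the same order in the zero-point-corrected energy in 86, the other order in none, too close to call in 13; this pair is among those counted.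

When a further pair of the class is taken up, what the gap is in electronic energy serves as the estimate in the zero-point-corrected energy, and eight of ten stay within 0.3 kcal/mol of that; the barriers themselves move at least twice as far: 1.6 kcal/mol in the median against 0.2 kcal/mol; none of these numbers says how accurate the harmonic treatment is.

Here the gap moves by 0.3 kcal/mol, which is within the allowance of 0.3 kcal/mol; and the order stands: the lower barrier is the nitro member's in electronic energy and in the zero-point-corrected energy.

How often such an estimate holds was counted on some computed cases of the class; for further cases it may hold less often.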